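`C[CH:2](C)[NH:9][C:6](=O)[N:7](N)N`

The bonds to make and break sit among C2, N9, C6 and N7 in `C[CH:2](C)[NH:9][C:6](=O)[N:7](N)N>>C[CH:2](C)[N:7](N)N.O=[C:6]=[NH:9]`. In this step, as in every member of its class, a carbon-nitrogen bond forms, two carbon-nitrogen bonds break and a carbon-nitrogen single bond becomes a double bond; the members are steps that start from one molecule, all from a public data set and recomputed here. In the steps of one class the same bonds change and the same ones share an atom; the members have at most 10 non-hydrogen atoms.

The starting material is a single molecule, a urea with C6 as its carbonyl carbon. One nitrogen of the urea, N9, carries a hydrogen and an isopropyl group joined through C2. The other nitrogen, N7, carries two amino groups, which makes a chain of three nitrogens with N7 in the middle. C2 is the central carbon of the isopropyl group: besides N9 it holds a hydrogen and two methyl groups. C6 holds its oxygen by a double bond and has N9 and N7 as its other two neighbours. In the same step C2-N7 forms, C2-N9 and N7-C6 break, and N9-C6 rises to a double bond. At the saddle point the reacting atoms C2, N9, C6 and N7 form a ring of four atoms. The step gives two molecules. In one, N7 bears the isopropyl group through C2, in the place that C6 held. The other is isocyanic acid, in which C6 has double bonds to its oxygen and to N9, and N9 bears one hydrogen.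

B3LYP-D3(BJ)/def2-SVP, gas phase, for energies, geometries and harmonic frequencies alike; in this class one molecule passes through the saddle point, and both barriers count from the minimum at the reactant end of the path. A barrier with zero-point energy is the electronic barrier plus the change in the energy that vibrations retain at absolute zero. With zero-point energy the barrier of this step reads 67.6 kcal/mol, in electronic energy 70.6 kcal/mol: they differ by the correction, -3.0 kcal/mol. Among 156 steps of this class the correction runs from -3.6 kcal/mol to -1.6 kcal/mol in four cases of five, with -2.5 kcal/mol as its median; the step told here lies inside that range. With only the electronic barrier of a further step in hand: take off 2.5 kcal/mol, keep 1.1 kcal/mol as margin; at least four of five counted steps lay inside. For this step the median correction gives 68.1 kcal/mol, the computed barrier 67.6 kcal/mol: a gap of 0.5 kcal/mol, inside the margin.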